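`C[CH2:7][OH:4].CC(C)O[C@@H](C)[CH:3]=[O:9]`

Student: When people quote "the barrier" of a reaction, which number do they mean, given that one saddle point can carry several?

Tutor: Let us take a real case and begin with the bonds: H7-C3 and H4-O9 are to be made, and H7-C7 and O4-H4 are to be broken, in `C[CH2:7][OH:4].CC(C)O[C@@H](C)[CH:3]=[O:9]>>C[CH:7]=[O:4].CC(C)O[C@@H](C)[CH2:3][OH:9]`. Look at the two molecules. C7 carries a methyl group and the oxygen O4, and C3 is the carbonyl carbon of the partner, bonded to O9. Both hydrogens pass from the first molecule to the second. C7-O4 rises to a double bond, and C3-O9 drops to a single bond.

As drawn, from left to right, this step is an uncatalysed transfer of two hydrogens from an alcohol to a carbonyl group.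

Now your question can be put to this step. How high does its saddle point stand? Which kind of energy is meant when someone names that height? How far apart do the kinds lie? Each figure below belongs to this one saddle point, and what differs from one figure to the next is the kind of energy.

Let us fix the starting convention: what follows is electronic energy at ωB97M-V/def2-TZVP on geometries from B3LYP-D3(BJ)/def2-SVP in the gas phase, with each barrier counted from the separated molecules, wherever nothing else is named. Counted on that footing, the step has a 26.0 kcal/mol barrier above the separated molecules, in electronic energy at ωB97M-V/def2-TZVP//B3LYP-D3(BJ)/def2-SVP in the gas phase.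

Zero-point motion is the next thing to bring in. With it, the step has a 23.6 kcal/mol barrier above the separated molecules, in electronic energy with zero-point energy at ωB97M-V/def2-TZVP//B3LYP-D3(BJ)/def2-SVP in the gas phase.

The enthalpy of activation is the difference in enthalpy between the transition state and the separated reactants. On that scale, the calculation arrives at a 22.7 kcal/mol barrier above the separated molecules, in enthalpy at ωB97M-V/def2-TZVP//B3LYP-D3(BJ)/def2-SVP in the gas phase.

Free energy then brings two further choices: how the low modes are treated, and which standard state applies. The first free-energy figure is a 36.3 kcal/mol barrier above the separated molecules, in free energy (harmonic, 1 atm) at ωB97M-V/def2-TZVP//B3LYP-D3(BJ)/def2-SVP in the gas phase. Changing the treatment of the low modes alone gives a 36.8 kcal/mol barrier above the separated molecules, in free energy (low modes after Grimme, 1 atm) at ωB97M-V/def2-TZVP//B3LYP-D3(BJ)/def2-SVP in the gas phase. Going back to the first treatment and changing the standard state gives a 34.4 kcal/mol barrier above the separated molecules, in free energy (harmonic, 1 M) at ωB97M-V/def2-TZVP//B3LYP-D3(BJ)/def2-SVP in the gas phase. Making both changes at once gives a 34.9 kcal/mol barrier above the separated molecules, in free energy (low modes after Grimme, 1 M) at ωB97M-V/def2-TZVP//B3LYP-D3(BJ)/def2-SVP in the gas phase.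

So when you meet a barrier, ask for its kind of energy before you compare it with anything. And where does the step lead once it has crossed the saddle point?

The step shows a -1.4 kcal/mol reaction energy between the minima at the two ends of the path, in electronic energy at B3LYP-D3(BJ)/def2-SVP in the gas phase.

The calculation reports a -1.3 kcal/mol reaction energy between the minima at the two ends of the path, in electronic energy at ωB97M-V/def2-TZVP//B3LYP-D3(BJ)/def2-SVP in the gas phase.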